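Notes for later. In `C[C@H:5]1[CH:8]=[C:4](C2OCCO2)[CH2:3][S:2]1(=O)=O` a methyl group sits on C5, right next to S2, and a dioxolane ring sits on C4, which carries the double bond to C8. C3 is a plain methylene between C4 and S2, and S2 holds two oxygens. The five-membered ring runs S2, C3, C4, C8, C5.

The step as drawn: `C[C@H:5]1[CH:8]=[C:4](C2OCCO2)[CH2:3][S:2]1(=O)=O>>C/[CH:5]=[CH:8]/[C:4](C1OCCO1)=[CH2:3].O=[S:2]=O`. The step drawn here, read from left to right, is a cheletropic loss of sulfur dioxide from a 3-sulfolene to a diene. C5-S2 and C3-S2 break, and S2 leaves with its two oxygens. C5-C8 rises to a double bond, C4-C3 rises to a double bond, and C8-C4 drops to a single bond.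

Open questions: how high is the saddle point above the reactant, what does the whole step cost, and how far do these two numbers differ from one level to the next?

Geometry: the saddle point and the minima on both sides were optimised at B3LYP-D3(BJ)/def2-SVP, and every other level in these notes is a single point on those structures. Convention for these notes: unless something else is named, an energy here is an electronic energy at B3LYP-D3(BJ)/def2-SVP in the gas phase, and a barrier is counted from the reactant at its lowest located minimum. The optimised structures give a 17.0 kcal/mol barrier in electronic energy above the reactant at its lowest located minimum at B3LYP-D3(BJ)/def2-SVP in the gas phase. For the overall step the calculation has a reaction energy in electronic energy between the separate, relaxed molecules of the two sides at B3LYP-D3(BJ)/def2-SVP in the gas phase that comes to 10.5 kcal/mol.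

Now one change at a time, beginning with the dispersion term: B3LYP/def2-SVP leaves it out. Single points there come to a 17.0 kcal/mol barrier in electronic energy above the reactant at its lowest located minimum at B3LYP/def2-SVP//B3LYP-D3(BJ)/def2-SVP in the gas phase. For the overall step, those single points give a reaction energy in electronic energy between the separate, relaxed molecules of the two sides at B3LYP/def2-SVP//B3LYP-D3(BJ)/def2-SVP in the gas phase that comes to 1.8 kcal/mol. At B3LYP-D3(BJ)/def2-SVP, in electronic energy, the D3(BJ) dispersion term moves the barrier, counted from the reactant at its lowest located minimum, by 0.0 kcal/mol, which counts as about the same.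

Then the basis set, with the dispersion term back in place. With the basis set swapped, the calculation reports a 19.5 kcal/mol barrier in electronic energy above the reactant at its lowest located minimum at B3LYP-D3(BJ)/6-31G(d)//B3LYP-D3(BJ)/def2-SVP in the gas phase. The overall step shows a reaction energy in electronic energy between the separate, relaxed molecules of the two sides at B3LYP-D3(BJ)/6-31G(d)//B3LYP-D3(BJ)/def2-SVP in the gas phase that comes to 13.3 kcal/mol. Set against B3LYP-D3(BJ)/def2-SVP, B3LYP-D3(BJ)/6-31G(d)//B3LYP-D3(BJ)/def2-SVP raises the barrier, counted from the reactant at its lowest located minimum, by 2.5 kcal/mol, both in electronic energy in the gas phase.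

Next basis set along: single points on the same geometries yield a 21.9 kcal/mol barrier in electronic energy above the reactant at its lowest located minimum at B3LYP-D3(BJ)/def2-TZVP//B3LYP-D3(BJ)/def2-SVP in the gas phase. For the overall step there is a reaction energy in electronic energy between the separate, relaxed molecules of the two sides at B3LYP-D3(BJ)/def2-TZVP//B3LYP-D3(BJ)/def2-SVP in the gas phase that comes to 13.7 kcal/mol. Set against B3LYP-D3(BJ)/def2-SVP, B3LYP-D3(BJ)/def2-TZVP//B3LYP-D3(BJ)/def2-SVP raises the barrier, counted from the reactant at its lowest located minimum, by 4.9 kcal/mol, both in electronic energy in the gas phase.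

Two levels remain, each with a different functional on that last basis set. The first of them gives a 29.4 kcal/mol barrier in electronic energy above the reactant at its lowest located minimum at PBE0-D3(BJ)/def2-TZVP//B3LYP-D3(BJ)/def2-SVP in the gas phase. Its overall step shows a reaction energy in electronic energy between the separate, relaxed molecules of the two sides at PBE0-D3(BJ)/def2-TZVP//B3LYP-D3(BJ)/def2-SVP in the gas phase that comes to 25.7 kcal/mol. Set against B3LYP-D3(BJ)/def2-SVP, PBE0-D3(BJ)/def2-TZVP//B3LYP-D3(BJ)/def2-SVP raises the barrier, counted from the reactant at its lowest located minimum, by 12.4 kcal/mol, both in electronic energy in the gas phase.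

The second gives a 31.2 kcal/mol barrier in electronic energy above the reactant at its lowest located minimum at ωB97M-V/def2-TZVP//B3LYP-D3(BJ)/def2-SVP in the gas phase. Its overall step shows a reaction energy in electronic energy between the separate, relaxed molecules of the two sides at ωB97M-V/def2-TZVP//B3LYP-D3(BJ)/def2-SVP in the gas phase that comes to 18.8 kcal/mol. Set against B3LYP-D3(BJ)/def2-SVP, ωB97M-V/def2-TZVP//B3LYP-D3(BJ)/def2-SVP raises the barrier, counted from the reactant at its lowest located minimum, by 14.2 kcal/mol, both in electronic energy in the gas phase.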